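How do I work out, from the drawing alone, what this ring does and how high its barrier is?

Take it in order: structures, then expectations, then numbers. Begin with the groups on the atoms in the step as drawn, `C[C@H:9]1[CH:8]=[C:6](Cl)[CH2:1][O:3][C:4]1=O>>C/[CH:9]=[CH:8]/[C:6](Cl)=[CH2:1].O=[C:4]=[O:3]`. The reactant is a six-membered ring. C9 carries a methyl group and sits between C8 and the carbonyl carbon C4. C6 carries the chlorine and is joined to C8 by a double bond. Next to C6 stands C1, a methylene group, and C1 is bonded to the ring oxygen O3. O3 is bonded to C4, so the ring closes through an ester group.

Now compare the two sides of the arrow bond by bond. C9-C4 breaks and C1-O3 breaks, so the ring opens at two places. C9-C8 rises to a double bond, C6-C1 rises to a double bond, and O3-C4 rises to a double bond. C8-C6 drops to a single bond. C4, O3 and the carbonyl oxygen leave as carbon dioxide. The four ring carbons C9, C8, C6 and C1 stay joined in a chain, with the methyl group on C9 and the chlorine on C6.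

The step drawn here, read from left to right, is a retro-hetero-Diels-Alder loss of carbon dioxide from a 3,6-dihydro-2-pyranone to a diene.

With only these structures in hand, what would one expect? The forecaster reasoned that neither fragment after cleavage of one bond would be a stable closed-shell species, so it expected a single transition state and no intermediate. The forecaster argued that the allylic C1-O3 bond would be the weaker one, polarized by the neighbouring alkene and the chlorine on C6. The forecaster mistakenly thought that the chlorine could stabilize positive character on the allylic fragment through its lone pairs; in fact the chlorine sits on the middle carbon, C6, while that charge would lie on the ends, C1 and C8. The forecaster argued that C9-C4 would be stronger and less polarized as a plain bond from carbon to a carbonyl carbon. It expected C1-O3 to stretch first and further, with C9-C4 lagging in the same stage. The forecaster reasoned that the strong double bonds of carbon dioxide would make the step release energy, so the transition state should not be late. It pictured a central transition state with both bonds partly broken. The forecaster reasoned that a ring of this kind would need strong heating to fragment; it judged the barrier from that and named a figure. It thought that the chlorine and the methyl group would lower the barrier a little.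

Now turn to the calculation. The level is B3LYP-D3(BJ)/def2-SVP in the gas phase and the energies are given in electronic energy, unless something else is named; a barrier is counted from the minimum at the reactant end of the path. Bond orders are Wiberg bond orders in the IAO basis. Keep both breaking bonds in view on the walk along the path, and read each length beside its bond order.

Where do C9-C4 and C1-O3 stand at the opening point of our walk? At 4% of the stretch of the path in which the bonds change the electronic energy at B3LYP-D3(BJ)/def2-SVP in the gas phase is 13.4 kcal/mol above the minimum at the reactant end of the path, with C9-C4 at 1.55 Å (bond order 0.91), C1-O3 at 1.61 Å (0.85).

Next, find the top of the climb. Where along the path does it come? The transition state lies at 50% of the stretch of the path in which the bonds change. What do the two bonds look like up there? At 50% of the stretch of the path in which the bonds change the electronic energy at B3LYP-D3(BJ)/def2-SVP in the gas phase is 41.0 kcal/mol above the minimum at the reactant end of the path, with C9-C4 at 1.83 Å (bond order 0.56), C1-O3 at 2.10 Å (0.33). On the placing of the saddle point, the blind forecast that the transition state would be central holds: judged by how far the bond changes have come, the transition state is central.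

How high is that top? The climb comes out as a barrier in electronic energy above the minimum at the reactant end of the path at B3LYP-D3(BJ)/def2-SVP in the gas phase that comes to 41.0 kcal/mol. Alongside it stands a barrier in electronic energy above the minimum at the reactant end of the path at ωB97M-V/def2-TZVP//B3LYP-D3(BJ)/def2-SVP in the gas phase that comes to 46.4 kcal/mol. On the height, the blind forecast of 33.0 kcal/mol for the barrier in electronic energy above the minimum at the reactant end of the path at B3LYP-D3(BJ)/def2-SVP in the gas phase was 8.0 kcal/mol too low.

Does the profile have one hump or more? The blind forecast that the path would run in one stage holds: the path runs in one stage.

Do C1-O3 and C9-C4 change in one go or one after the other? C1-O3 is half changed at 41% of the stretch of the path in which the bonds change, and C9-C4 is half changed at 55% of that stretch. The blind forecast that C1-O3 would change before C9-C4 along the path has the numbers leaning in its favour: they put C1-O3 ahead, though not by enough on every measure for a firm call.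

Past the top, take a last look at the same two bonds. At 75% of the stretch of the path in which the bonds change the electronic energy at B3LYP-D3(BJ)/def2-SVP in the gas phase is 30.3 kcal/mol above the minimum at the reactant end of the path, with C9-C4 at 2.12 Å (bond order 0.21), C1-O3 at 2.28 Å (0.08). The point at 75% of that stretch is not the path's end: its energy stands 33.4 kcal/mol above the minimum at the product end of the path. The step has a -3.1 kcal/mol reaction energy in electronic energy between the minima at the two ends of the path at B3LYP-D3(BJ)/def2-SVP in the gas phase.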